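The bonds to be made and broken are read from the labelled reaction `N#CC[C:2](=[O:7])[CH:6]=[C:9]=[O:1].FC(F)(F)[CH:8]=[O:4]>>N#CC[C:2]1=[CH:6][C:9](=[O:1])[O:4][C@@H:8](C(F)(F)F)[O:7]1`. The step drawn here, read from left to right, is a [4+2] cycloaddition of an alpha-oxoketene with a carbonyl compound to a 1,3-dioxin-4-one. Two bonds form, O7-C8 and C9-O4, and none breaks; each remaining change is one of bond order between atoms that stay joined. One molecule, `N#CC[C:2](=[O:7])[CH:6]=[C:9]=[O:1]`, is an open chain. C2 is a ketone carbon, double-bonded to O7, and it bears a cyanomethyl group on one side and C6 on the other. C6 carries one hydrogen and is double-bonded to C9, the central carbon of the ketene unit, and C9 is double-bonded in turn to O1. O7, C2, C6 and C9 thus make a chain of four atoms with O7 and C9 at its ends. The cyanomethyl group has no bond on the list of changes. The other molecule, `[O:4]=[CH:8]C(F)(F)F`, is trifluoroacetaldehyde: C8 bears one hydrogen and a trifluoromethyl group and is double-bonded to O4. The ketone oxygen O7 forms the new bond to the aldehyde carbon C8, and the aldehyde oxygen O4 forms the new bond to the ketene carbon C9. C8-O4 drops to a single bond, as do O7-C2 and C6-C9, while C2-C6 rises to a double bond. C9-O1 is drawn as a double bond on both sides of the arrow. The product `N#CC[C:2]1=[CH:6][C:9](=[O:1])[O:4][C@@H:8](C(F)(F)F)[O:7]1` holds a new six-membered ring of C2, C6, C9, O4, C8 and O7. In it C8 is a stereocentre that bears hydrogen, the trifluoromethyl group and two ring oxygens, and C2 bears the cyanomethyl group on the ring double bond. Barriers from the complex of the two partners, in electronic energy, in the gas phase, on geometries optimised at B3LYP-D3(BJ)/def2-SVP. The two molecules first bind to a complex that lies 4.1 kcal/mol below them at B3LYP/def2-SVP; from the separated molecules the saddle point stands at 1.5 kcal/mol: the barriers here count from the complex, where the climb starts. The depth of the complex is no sharp number here: in a double-zeta basis close partners borrow each other's basis functions, and that lowers both the complex and the transition state by a few kcal/mol against the separated molecules. At B3LYP/def2-SVP this step's barrier is 5.6 kcal/mol, at B3LYP-D3(BJ)/def2-SVP 4.2 kcal/mol: a move by -1.4 kcal/mol. The class's own record, 248 steps computed alike: a median move of -0.7 kcal/mol, eight of ten from -1.7 kcal/mol to +1.4 kcal/mol: this step lies inside that span. Add the class's median to a barrier at B3LYP/def2-SVP: in eight of ten or more of these steps the sum lay within 2.1 kcal/mol of the barrier at B3LYP-D3(BJ)/def2-SVP; on a next step of the class allow for as much. For this step too the sum came within the allowance: 4.9 kcal/mol, 0.7 kcal/mol from its barrier at B3LYP-D3(BJ)/def2-SVP; taken as it is, the barrier at B3LYP/def2-SVP misses that at B3LYP-D3(BJ)/def2-SVP by 1.4 kcal/mol; this step is one of the 248 steps counted.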